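`C[C+]([CH:9]=[CH2:2])[C:8](C(F)(F)F)=[CH2:7]`

The reactant is an open-chain cation. Its formally positive central carbon carries a methyl group and two unsaturated arms. One arm is a vinyl unit: C9 is bonded to the central carbon, bears one hydrogen, and is double-bonded to the methylene end C2. The other arm starts at C8, which bears the trifluoromethyl group and is double-bonded to the methylene end C7. So the trifluoromethyl group sits right next to one reacting atom, C7, while C2 has only hydrogens and C9 beside it.

The reaction as drawn is `C[C+]([CH:9]=[CH2:2])[C:8](C(F)(F)F)=[CH2:7]>>CC1=[C:8](C(F)(F)F)[CH2:7][CH2:2][CH+:9]1`.

As drawn, from left to right, this step is a 4 pi electrocyclic ring closure of a pentadienyl cation.

The carbon chain runs from C2 through C9, the central carbon and C8 to C7, so joining its two ends closes a ring. One new bond forms, C2-C7. In the drawing, C2-C9 and C8-C7 each drop to a single bond. The product as drawn holds a five-membered carbon ring. Its one double bond carries the methyl group on one carbon and the trifluoromethyl group on the other, and the formal positive charge, drawn on the central carbon in the reactant, stands on C9 in the product.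

The path from the reactant end to the product end comes next, with C2-C7 as the bond to watch. In what follows, the level is B3LYP-D3(BJ)/def2-SVP in the gas phase and the energies are given in electronic energy, unless something else is named; a barrier is counted from the minimum at the reactant end of the path. For the bonds, the bond orders are of Wiberg's kind, in the IAO basis.

How far apart do C2 and C7 stand on the climb, how strong is their bond order there, and what energy does the path show? 27% into the stretch of the path in which the bonds change, the electronic energy at B3LYP-D3(BJ)/def2-SVP in the gas phase stands at 6.8 kcal/mol above the minimum at the reactant end of the path; C2-C7 is 2.42 Å long (bond order 0.22).

Where along the stretch does the transition state lie? The transition state comes at 44% of the stretch of the path in which the bonds change.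

How high is that transition state? The calculation gives a barrier in electronic energy above the minimum at the reactant end of the path at B3LYP-D3(BJ)/def2-SVP in the gas phase that comes to 8.3 kcal/mol. Beside it stands a barrier in electronic energy above the minimum at the reactant end of the path at ωB97M-V/def2-TZVP//B3LYP-D3(BJ)/def2-SVP in the gas phase that comes to 7.4 kcal/mol.

How far has the bond change come at the transition state? Judged by how far the bond change has come at the transition state, 32% (under 40% early, over 60% late), the transition state is early; the per cent of the stretch says where it lies on the way, which is another measure.

The path has a single stage.

What length, bond order and energy does C2-C7 reach beyond the transition state? 96% into the stretch of the path in which the bonds change, the electronic energy at B3LYP-D3(BJ)/def2-SVP in the gas phase stands at 11.7 kcal/mol below the minimum at the reactant end of the path; C2-C7 is 1.58 Å long (bond order 0.94).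

The point at 96% of that stretch is not the path's end: its energy stands 7.4 kcal/mol above the minimum at the product end of the path. The closure comes out with a reaction energy in electronic energy between the minima at the two ends of the path at B3LYP-D3(BJ)/def2-SVP in the gas phase that comes to -19.1 kcal/mol.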